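I start where the forecaster started, with two molecules and a ring to close. The forecaster thought at once of a dipolar cycloaddition in which a diazo compound adds across an alkene. I check that against the drawing. Partner A is `COC(=O)[C:1](C#N)=[N+:8]=[N-:6]`, which bears C1, N6 and N8, and partner B is `[CH2:9]=[CH:2]C=O`, which bears C2 and C9. C1 carries an ester group and a cyano group. C2 carries the aldehyde group. C9 is the methylene end. C1-C2 forms and N6-C9 forms. That links C1, N8, N6, C9 and C2, so a five-membered ring closes. Good. I move on to the reasoning.

The forecaster reasoned that the two groups on C1 would leave the dipole poor in electrons. It reasoned that the aldehyde group would do the same to the alkene. Two such partners should have a poor orbital match, so the forecaster expected a barrier above that of an ordinary diazoalkane with an acrylate. The forecaster argued further that the larger coefficients would sit on C1 and C9. The pairing drawn here was thought to be the less favourable one, and the forecaster expected this to push the barrier up again.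

Next, the two new bonds. The forecaster mistook N6 for the more nucleophilic end of this dipole, which in a diazo compound is the carbon, and it thought of C9 as the electrophilic end of the enal. It expected a shorter N6-C9 distance and a longer C1-C2 distance at the saddle point. The forecaster reasoned that the substituents on C1 and on C2 would hold that second contact back.

Then the position of the saddle point. The forecaster pictured a real climb followed by a release of energy on ring closure. The saddle point should then be neither early nor late, so the forecaster guessed central.

Now I go through the calculation, one item at a time. Geometry comes before energy. The reacting atoms form a ring of five atoms at the saddle point, and the vibrational analysis there shows a single imaginary frequency of 444i cm-1. I take the carbon-carbon contact. The optimised structure has C1-C2 at 2.28 Å at the transition state. On that distance, the forecast of 2.45 Å for C1-C2 was 0.17 Å too long. For scale I note where this contact finishes, with C1-C2 at 1.54 Å at the product end of the path.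

The nitrogen-carbon contact is next. The same structure puts N6-C9 at 1.98 Å at the transition state. The forecast of 2.15 Å for N6-C9 was 0.17 Å too long. This contact finishes with N6-C9 at 1.47 Å at the product end of the path.

Lengths are done. Now energy, and I fix the convention before I quote anything: barriers are counted from the complex of the two partners; unless something else is named they are given in electronic energy, in the gas phase, at ωB97M-V/def2-TZVP//B3LYP-D3(BJ)/def2-SVP. What does it cost to bend each partner into its saddle-point shape? For the diazo side the calculation finds an electronic distortion energy of partner A of 26.8 kcal/mol at B3LYP-D3(BJ)/def2-SVP in the gas phase. For the enal it is an electronic distortion energy of partner B of 9.2 kcal/mol at B3LYP-D3(BJ)/def2-SVP in the gas phase. Against these costs stands an electronic interaction energy of -19.7 kcal/mol between the two distorted partners at the transition state at B3LYP-D3(BJ)/def2-SVP in the gas phase. Counted from the free molecules, this comes out as a 16.4 kcal/mol barrier in electronic energy above the separated molecules at B3LYP-D3(BJ)/def2-SVP in the gas phase. I also note the far end of the path, with a -18.0 kcal/mol reaction energy in electronic energy between the minima at the two ends of the path at ωB97M-V/def2-TZVP//B3LYP-D3(BJ)/def2-SVP in the gas phase. Then the number I came for. The climb amounts to a 26.7 kcal/mol barrier in electronic energy above the complex of the two partners at ωB97M-V/def2-TZVP//B3LYP-D3(BJ)/def2-SVP in the gas phase. As to its height, the blind forecast of 21.0 kcal/mol for the barrier in electronic energy above the complex of the two partners at ωB97M-V/def2-TZVP//B3LYP-D3(BJ)/def2-SVP in the gas phase was 5.7 kcal/mol too low.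

One question remains. How far have the bonds come at the top? I need a definition here: by bond order is meant the Wiberg bond order in the IAO basis, by charge the IAO charge, at B3LYP-D3(BJ)/def2-SVP. In the carbon-carbon contact, C1-C2 has made 33% of its change in bond order at the transition state. In the other, N6-C9 has made 47% of its change in bond order. On average the two forming bonds stand at 40% of their change in bond order. I add the shape of the path, where along the path the bonds change in one stage. That brings me to the position of the saddle point, where the blind forecast that the transition state would be central holds: this is a central transition state.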